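`c1ccc(C/[CH:2]=[CH:1]\[CH2:5][SiH3:4])cc1`

The silyl group sits on C5, a methylene carbon. C5 is bonded to C1, C1 is double-bonded to C2, and C2 carries the benzyl group, whose phenyl ring stands one carbon away from C2. The reaction as drawn: `c1ccc(C/[CH:2]=[CH:1]\[CH2:5][SiH3:4])cc1>>c1ccc(C[C@H:2]([SiH3:4])[CH:1]=[CH2:5])cc1`. The step drawn here, read from left to right, is a 1,3-silyl shift of an allylsilane. Reading the two ends against each other: Si4-C5 breaks, Si4-C2 forms, C1-C2 drops to a single bond and C5-C1 rises to a double bond. On the product side C2 bears four different groups: hydrogen, silyl, benzyl and the new vinyl group.

What I want to pin down for later: how high is this step, and what does "the barrier" mean when one saddle point can be quoted as several numbers? Which kind of energy am I quoting? How far does the figure move when the kind of energy or the level changes?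

Unless something else is named, an energy here is an electronic energy at ωB97M-V/def2-TZVP on geometries from B3LYP-D3(BJ)/def2-SVP in the gas phase, and a barrier is counted from the reactant at its lowest located minimum. For this saddle point, the calculation arrives at a barrier of 49.7 kcal/mol in electronic energy above the reactant at its lowest located minimum at ωB97M-V/def2-TZVP//B3LYP-D3(BJ)/def2-SVP in the gas phase.

Now the walk through the kinds of energy, starting from that bare electronic figure. Zero-point energy comes in next, and the result is a barrier of 48.6 kcal/mol in electronic energy with zero-point energy above the reactant at its lowest located minimum at ωB97M-V/def2-TZVP//B3LYP-D3(BJ)/def2-SVP in the gas phase. Going from electronic energy to electronic energy with zero-point energy at B3LYP-D3(BJ)/def2-SVP in the gas phase lowers the barrier, counted from the reactant at its lowest located minimum, by 1.1 kcal/mol.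

Enthalpy is the next kind to write down. Here the step has a barrier of 48.2 kcal/mol in enthalpy above the reactant at its lowest located minimum at ωB97M-V/def2-TZVP//B3LYP-D3(BJ)/def2-SVP in the gas phase. Going from electronic energy to enthalpy at B3LYP-D3(BJ)/def2-SVP in the gas phase lowers the barrier, counted from the reactant at its lowest located minimum, by 1.5 kcal/mol.

Then free energy, with the harmonic treatment of all modes. The saddle point sits at a barrier of 50.0 kcal/mol in free energy (harmonic, 1 atm) above the reactant at its lowest located minimum at ωB97M-V/def2-TZVP//B3LYP-D3(BJ)/def2-SVP in the gas phase. Going from electronic energy to free energy (harmonic, 1 atm) at B3LYP-D3(BJ)/def2-SVP in the gas phase moves the barrier, counted from the reactant at its lowest located minimum, by 0.3 kcal/mol, which counts as about the same. Handling the low modes after Grimme brings a barrier of 49.5 kcal/mol in free energy (low modes after Grimme, 1 atm) above the reactant at its lowest located minimum at ωB97M-V/def2-TZVP//B3LYP-D3(BJ)/def2-SVP in the gas phase.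

One more choice remains, the standard state. The standard state of a free energy for a dissolved species is the fixed reference concentration to which that species' free energy is referred. With that change of reference, the harmonic treatment comes to a barrier of 50.0 kcal/mol in free energy (harmonic, 1 M) above the reactant at its lowest located minimum at ωB97M-V/def2-TZVP//B3LYP-D3(BJ)/def2-SVP in the gas phase. The Grimme treatment comes to a barrier of 49.5 kcal/mol in free energy (low modes after Grimme, 1 M) above the reactant at its lowest located minimum at ωB97M-V/def2-TZVP//B3LYP-D3(BJ)/def2-SVP in the gas phase.

Now I hold the geometries fixed and change only the level. On the geometries optimised at B3LYP-D3(BJ)/def2-SVP, the saddle point's and those of the minima on both sides, the barrier in electronic energy above the reactant at its lowest located minimum in the gas phase comes to 51.8 kcal/mol at B3LYP-D3(BJ)/def2-SVP, 49.7 kcal/mol at M06-2X/6-31G(d), 47.2 kcal/mol at PBE0-D3(BJ)/def2-TZVP, 52.3 kcal/mol at ωB97X-D/6-311+G(d,p) and 49.7 kcal/mol at ωB97M-V/def2-TZVP. Each one against the geometry's own level, one at a time, so I have the shifts in one place: going from B3LYP-D3(BJ)/def2-SVP to M06-2X/6-31G(d)//B3LYP-D3(BJ)/def2-SVP, in electronic energy in the gas phase, lowers the barrier, counted from the reactant at its lowest located minimum, by 2.1 kcal/mol. Going from B3LYP-D3(BJ)/def2-SVP to PBE0-D3(BJ)/def2-TZVP//B3LYP-D3(BJ)/def2-SVP, in electronic energy in the gas phase, lowers the barrier, counted from the reactant at its lowest located minimum, by 4.6 kcal/mol. Going from B3LYP-D3(BJ)/def2-SVP to ωB97X-D/6-311+G(d,p)//B3LYP-D3(BJ)/def2-SVP, in electronic energy in the gas phase, moves the barrier, counted from the reactant at its lowest located minimum, by 0.5 kcal/mol, which counts as about the same.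

Last, where the step leads, with the silyl group on C2.

The shift has a reaction energy of 3.5 kcal/mol in electronic energy between the minima at the two ends of the path at B3LYP-D3(BJ)/def2-SVP in the gas phase.

The shift has a reaction energy of 3.2 kcal/mol in electronic energy between the minima at the two ends of the path at ωB97M-V/def2-TZVP//B3LYP-D3(BJ)/def2-SVP in the gas phase.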